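Look at `O=[C:2]1NC[C@@H:9]2[N:4]1[CH2:6]2>>O=[C:2]1NC[C@H:9]1[N:4]=[CH2:6]` and list the bonds with me. C2-C9 forms. C9-C6 breaks. C2-N4 breaks. The bond C6-N4 is drawn single in the reactant `O=[C:2]1NC[C@@H:9]2[N:4]1[CH2:6]2` and rises to a double bond in the product `O=[C:2]1NC[C@H:9]1[N:4]=[CH2:6]`.

What sits around these atoms? C2 is a carbonyl carbon, bonded to its oxygen, to a ring nitrogen that bears a hydrogen, and to N4. The atoms N4, C6 and C9 make up a three-membered ring, fused to a five-membered ring that holds C2, N4 and C9. In the product the three-membered ring is gone, C2 and C9 share a four-membered ring, and N4 hangs off C9 with a methylene group, C6, at its tip. The four reacting atoms form a ring of four at the saddle point.

So you have three questions. How long are the three bonds at the saddle point? Which of them has changed by the largest share? And what does the whole rearrangement cost?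

Take the geometry to begin with. For the acyl bond to nitrogen, the calculation gives C2-N4 measuring 1.46 Å in the reactant as the data set optimised it, and the ring bond between the carbons appears as C9-C6 measuring 1.48 Å. The optimised saddle point has C2-C9 at 1.84 Å and C9-C6 at 1.58 Å and C2-N4 at 2.18 Å at the transition state. For the new bond you can set beside that C2-C9 measuring 1.59 Å in the product as the data set optimised it.

Lengths alone do not tell you shares, so you need bond orders. A word on what they are: the bond orders are of Wiberg's kind, in the IAO basis and the charges are IAO charges, at B3LYP-D3(BJ)/def2-SVP on the data set's geometries. The calculation finds that C2-N4 stands at 81% of its change in bond order at the transition state, and that C2-C9 stands at 56% of its change in bond order. What about the aziridine carbon-carbon bond? Here C9-C6 stands at 24% of its change in bond order. Set side by side, at the transition state, C2-N4 is further along than C2-C9, and at the transition state, C9-C6 is less advanced than C2-C9. How even is that spread? The calculation gives a synchronicity of 0.72 at the transition state. Does the saddle point look like either side? By the calculation on average the three forming and breaking bonds stand at 54% of their change in bond order at the transition state, and the transition state is central.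

Where does the charge sit when the acyl bond is this stretched? The calculation assigns N4 with a charge of -0.30 e in the reactant as the data set optimised it, and at the saddle point it assigns N4 with a charge of -0.47 e at the transition state.

Now the energies, and a convention for them: unless something else is named, an energy here is an electronic energy with zero-point energy at B97-D3/def2-mSVP in the gas phase, and a barrier is counted from the reactant as the data set optimised it. The energies at B97-D3/def2-mSVP are those of the data set of Grambow, Pattanaik and Green; the set checked that the motion of the imaginary mode fits the bonds that change and reports no path followed down from the saddle point; bond orders, charges and any energy named at B3LYP-D3(BJ)/def2-SVP are ours, on the data set's geometries. How high is the climb? The calculation gives an 83.7 kcal/mol barrier in electronic energy with zero-point energy at B97-D3/def2-mSVP in the gas phase (above the reactant as the data set optimised it). How do the two sides compare? It gives a reaction energy of 6.5 kcal/mol in electronic energy with zero-point energy at B97-D3/def2-mSVP in the gas phase (between the two sides as the data set optimised them). And the way back? For that the calculation gives a reverse barrier of 77.2 kcal/mol in electronic energy with zero-point energy at B97-D3/def2-mSVP in the gas phase (above the product as the data set optimised it).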